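Bonds to be made and broken, read by their labels off `C[c:3]1[n:5][n:7][n:2](-c2cccc(-c3ncco3)c2)[n:1]1>>C[C:3]#[N+:1][N-:2]c1cccc(-c2ncco2)c1.[N:5]#[N:7]`. As drawn, from left to right, this step is a loss of dinitrogen from a 2,5-disubstituted tetrazole to a nitrile imine.

Two bonds break, C3-N5 and N2-N7, and no bond forms between atoms that were apart. The reactant `C[c:3]1[n:5][n:7][n:2](-c2cccc(-c3ncco3)c2)[n:1]1` is a five-membered ring of one carbon and four nitrogens, running C3, N5, N7, N2, N1 and back to C3. On that ring, C3 carries the methyl group and N2 carries the aryl group, while N1, N5 and N7 carry no substituent. The two breaking bonds cut the ring into two fragments: N5 and N7 on one side, and C3, N1 and N2 with their substituents on the other.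

The aryl group is a phenyl ring with one further substituent, an oxazole ring, meta to N2. The oxazole is a five-membered ring with one oxygen and one nitrogen, joined to the phenyl ring through the carbon that lies between its oxygen and its nitrogen. No bond of the phenyl ring or the oxazole is on the list of changes.

N7-N5 rises to a triple bond in the dinitrogen that leaves, `N#N`. C3-N1 rises to a triple bond in `C[C:3]#[N+:1][N-:2]c1cccc(-c2ncco2)c1`, an open chain in which C3 bears the methyl group, N1 bears a formal plus charge, and N2, still bonded to N1, bears the aryl group and a formal minus charge.

Barriers from the minimum at the reactant end of the path, in electronic energy, in the gas phase, on geometries optimised at B3LYP-D3(BJ)/def2-SVP. +7.4 kcal/mol: by so much this step's barrier moves from B3LYP-D3(BJ)/def2-SVP, 38.5 kcal/mol, to ωB97M-V/def2-TZVP, 45.9 kcal/mol. Of its class 40 steps are computed alike: for them that move has a median of +7.5 kcal/mol, and eight of ten lie between +7.2 kcal/mol and +7.8 kcal/mol: this step lies inside that span. What to allow for on a next step of this class computed alike: 0.3 kcal/mol around the barrier at B3LYP-D3(BJ)/def2-SVP with the class's median added, as in eight of ten or more of these steps. Held against this step: the sum, 46.0 kcal/mol, lies 0.1 kcal/mol from the barrier at ωB97M-V/def2-TZVP, 45.9 kcal/mol: inside the allowance.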